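Trust nothing that has not been checked, and begin at the reactant end of the path, with the two partners still bonded as the left side of this scheme draws them: `Clc1ccc(/[CH:2]=[S+:1]/[O-:5])cc1.CS[C:9]#[C:4]C>>CS[C:9]1=[C:4](C)[O:5][S:1][C@@H:2]1c1ccc(Cl)cc1`

The step drawn here, read from left to right, is a 1,3-dipolar cycloaddition of a sulfine (a thiocarbonyl oxide) to an alkyne.

Check the left side atom by atom. In the sulfine, C2 carries a hydrogen and a benzene ring bearing chlorine, and it is doubly bonded to S1. S1 is also bonded to O5; S1 bears the positive formal charge and O5 the negative one. In the alkyne, C9 and C4 are joined by a triple bond. C9 carries the methylsulfanyl group and C4 carries a methyl group.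

Now check the right side. C2 is joined to C9 and O5 to C4, so a ring of five atoms closes: C2, S1, O5, C4, C9. C2-C9 and O5-C4 are the two bonds that form. C2-S1 drops to a single bond, and C9-C4 stands as a double bond in the ring. On this side, S1 and O5 carry no formal charge.

The drawing ends there. It gives no lengths, no place for the transition state and no height, and a sceptic needs all three. Two conventions come first. What follows is electronic energy at B3LYP-D3(BJ)/def2-SVP in the gas phase wherever nothing else is named, with each barrier counted from the complex of the two partners. By bond order is meant the Wiberg bond order in the IAO basis, by charge the IAO charge.

Look at C2 and C9, then at O5 and C4, close to the near edge of the stretch. How far apart do they stand there, and at what energy? At 4% of the stretch of the path in which the bonds change the electronic energy at B3LYP-D3(BJ)/def2-SVP in the gas phase is 9.7 kcal/mol above the complex of the two partners, with C2-C9 at 2.65 Å (bond order 0.06), O5-C4 at 2.54 Å (0.06).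

Where does the transition state lie? The transition state lies at 35% of the stretch of the path in which the bonds change.

And how high is it? The calculation gives a 16.5 kcal/mol barrier in electronic energy above the complex of the two partners at B3LYP-D3(BJ)/def2-SVP in the gas phase. Right beside it stands a 22.7 kcal/mol barrier in electronic energy above the complex of the two partners at ωB97M-V/def2-TZVP//B3LYP-D3(BJ)/def2-SVP in the gas phase.

How far have the two forming bonds got at that saddle point? The two forming bonds have made 29% of their change in bond order at the transition state, on average: by that measure (under 40% early, over 60% late) it is early; where it lies on the way, in per cent of the stretch, is another measure.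

The path runs in one stage.

The atoms to watch remain C2, C9, O5 and C4. What separates C2 from C9, and O5 from C4, at the other edge of the stretch? At 99% of the stretch of the path in which the bonds change the electronic energy at B3LYP-D3(BJ)/def2-SVP in the gas phase is 37.6 kcal/mol below the complex of the two partners, with C2-C9 at 1.56 Å (bond order 0.96), O5-C4 at 1.40 Å (1.00).

At 99% of that stretch the path is not yet at its end: the energy there lies 16.5 kcal/mol above the minimum at the product end of the path. The calculation puts the whole step at a reaction energy of -54.1 kcal/mol in electronic energy between the minima at the two ends of the path at B3LYP-D3(BJ)/def2-SVP in the gas phase. Oxidised sulfur needs a larger basis than def2-SVP. On the same geometries the more reliable ωB97M-V/def2-TZVP gives this step a reaction energy of -48.0 kcal/mol.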